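The forecaster saw the structures, the bonds that change, the level, the medium and what was asked. It saw no number from the calculation: no energy, no distance, no charge, no orbital.

Here is the step as drawn, with the reacting atoms labelled: `C/[N+:8]([CH2-:3])=[CH:6]\C.C[CH:7]=[CH2:4]>>C[N:8]1[CH2:3][C@H:7](C)[CH2:4][C@@H:6]1C`.

The step drawn here, read from left to right, is a 1,3-dipolar cycloaddition of an azomethine ylide to an alkene.

Partner A is `[CH2-:3]/[N+:8](C)=[CH:6]/C`, which bears C3, C6 and N8, and partner B is `[CH2:4]=[CH:7]C`, which bears C4 and C7.

Walk through the drawing before anything else. In partner A, N8 carries a methyl group, a formal plus charge and two further carbons: C3, a methylene end with a formal minus charge, and C6, which bears a methyl group and is drawn double to N8. In partner B, C7 bears the methyl group and C4 is the terminal carbon of the double bond. Two bonds form, C6-C4 and C3-C7. C4-C7 drops to a single bond, and so does C6-N8. C3-N8 is drawn single on both sides of the arrow, so the drawing alone says nothing on it. C3 and C6 stay on N8, so a five-membered ring closes, made of N8, C3, C7, C4 and C6. Three of its atoms come from partner A and two from partner B.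

The forecaster pictured the ylide as a nucleophilic dipole with its negative charge on C3 and C6. It reasoned that partner B would offer a mild electronic mismatch, and that the step would run on the ease of making two new carbon-carbon bonds. The forecaster thought the ylide would give up little stabilisation on the way. It inferred a figure for the barrier above the complex of the two partners from these points. The forecaster argued that the two ylide ends would differ. It thought that C3 would carry the larger share of the nucleophilic charge. It reasoned that C6 would be slowed by its methyl group. The forecaster expected C3-C7 to be a little shorter than C6-C4 at the transition state. It reasoned that both forming bonds would still be long there, and it expected an early transition state.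

Now the calculation, starting at the saddle point itself. Energies are given in electronic energy at PBE0-D3(BJ)/def2-TZVP//B3LYP-D3(BJ)/def2-SVP in the gas phase and a barrier is counted from the complex of the two partners, unless something else is named. The structure there has a single imaginary frequency of 237i cm-1, and the path runs in one stage.

How high is the climb from the complex? Level after level on the same structures (the saddle point and the minima on both sides, from B3LYP-D3(BJ)/def2-SVP), the barrier in electronic energy above the complex of the two partners in the gas phase reads 1.5 kcal/mol at B3LYP-D3(BJ)/def2-SVP, 3.0 kcal/mol at M06-2X/def2-TZVP, 2.7 kcal/mol at ωB97M-V/def2-TZVP, 2.5 kcal/mol at ωB97X-D/def2-SVP and 1.2 kcal/mol at PBE0-D3(BJ)/def2-TZVP. The blind forecast of 14.0 kcal/mol for the barrier in electronic energy above the complex of the two partners at PBE0-D3(BJ)/def2-TZVP//B3LYP-D3(BJ)/def2-SVP in the gas phase came out 12.8 kcal/mol too high.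

Beyond the saddle point lies the ring, with a reaction energy that comes to -68.1 kcal/mol between the minima at the two ends of the path, in electronic energy at PBE0-D3(BJ)/def2-TZVP//B3LYP-D3(BJ)/def2-SVP in the gas phase.

Back to the saddle point and the two new bonds, one at a time. On the side of the terminal carbon, the optimised structure has a C6-C4 distance of 2.53 Å at the transition state. The forecast of 2.32 Å for C6-C4 came out 0.21 Å too short. Across the ring there is a C3-C7 distance of 2.52 Å. The forecast of 2.22 Å for C3-C7 came out 0.30 Å too short. For comparison, the ring has a C6-C4 distance of 1.55 Å at the product end of the path and a C3-C7 distance of 1.57 Å.

What is happening to the bonds that were there at the start? The charges are IAO charges and the bond orders are of Wiberg's kind, in the IAO basis, at B3LYP-D3(BJ)/def2-SVP. The old framework shows a bond order of 1.34 for C6-N8 at the transition state, a bond order of 1.71 for C4-C7 and a bond order of 1.31 for C3-N8.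

How do the two partners deal with each other on the way in? The frontier orbitals come in two pairings, and the gap from the HOMO of partner B to the LUMO of partner A at B3LYP-D3(BJ)/def2-SVP, 7.2 eV, is larger than the gap from the HOMO of partner A to the LUMO of partner B at B3LYP-D3(BJ)/def2-SVP, 4.3 eV. Between the partners, partner A has given up 0.12 e of charge at the transition state, and partner B has taken up 0.12 e of charge at the transition state.

What does it cost to shape the partners for the saddle point? The electronic distortion energy of partner A at B3LYP-D3(BJ)/def2-SVP in the gas phase, 4.4 kcal/mol, and that of partner B, 3.5 kcal/mol, are about the same. The contact between them brings an electronic interaction energy of -11.7 kcal/mol between the two distorted partners at the transition state at B3LYP-D3(BJ)/def2-SVP in the gas phase.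

How far have the new bonds come, then? The two forming bonds have a bond order of 0.22 for C6-C4 at the transition state and a bond order of 0.23 for C3-C7. Counted as change, C6-C4 has made 18% of its change in bond order, and C3-C7 has made 19% of its change in bond order. On average the two forming bonds stand at 19% of their change in bond order, with a synchronicity of 0.97 at the transition state. The blind forecast that the transition state would be early holds: the transition state is early.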